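I begin with the forecaster's view of the structures: `[H]/N=[CH:3]\[C@H:4](C)/[C:8](C)=[N:5]/C>>[H]/N=[CH:3]\[N:5](C)/[C:8](C)=[CH:4]\C`. The forecaster pictured C3 sliding from C4 over to N5.

I read the drawing for myself and commit to it. In the reactant, C3 is the carbon of a terminal imine and sits on C4. C4 carries a hydrogen, a methyl group and C8. C8 carries a methyl group and is double-bonded to N5, and N5 carries a methyl group. In the product, C3 sits on N5 instead. So C3-N5 forms and C4-C3 breaks. C8-N5 drops to a single bond, and C4-C8 rises to a double bond. At the transition state, the reacting atoms form a ring of four atoms.

Now the forecaster's reasoning, step by step. The forecaster argued that the carbon-carbon sigma bond would have to be largely broken. It reasoned that the bridge of C3 over C4 and N5 would be only weakly bonding. The forecaster concluded that these two burdens should set the height of the barrier.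

Next comes the look of the saddle point. The forecaster pictured C3 nearly equidistant from C4 and N5. It expected both partial bonds to be long. It expected C4-C3 to be somewhat more stretched than C3-N5 would be short.

One more thread remains, the position of the transition state. The forecaster reasoned that C3 would gain a stabilising nitrogen lone pair in the product. It concluded that the step should be downhill. The forecaster reasoned that a downhill step and a bridge of symmetric character should give a central transition state.

That is the forecast. I turn to the calculation and fix the convention. The level is B3LYP-D3(BJ)/def2-SVP in the gas phase and the energies are given in electronic energy, unless something else is named; a barrier is counted from the minimum at the reactant end of the path.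

I settle the two ends of the step. The calculation assigns it a -5.7 kcal/mol reaction energy in electronic energy between the minima at the two ends of the path at B3LYP-D3(BJ)/def2-SVP in the gas phase.

Then I ask how high the pass is. The step has a 51.3 kcal/mol barrier in electronic energy above the minimum at the reactant end of the path at B3LYP-D3(BJ)/def2-SVP in the gas phase. The blind forecast of 40.0 kcal/mol for the barrier in electronic energy above the minimum at the reactant end of the path at B3LYP-D3(BJ)/def2-SVP in the gas phase came out 11.3 kcal/mol too low.

What kind of path is it? The path runs in one stage.

I go to the geometry now, one bond at a time. I take the bond that forms. The product end of the path has C3-N5 at 1.38 Å at the product end of the path. The optimised saddle point has C3-N5 at 1.57 Å at the transition state. The forecast of 2.05 Å for C3-N5 came out 0.48 Å too long.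

I take the bond that breaks. The reactant end of the path has C4-C3 at 1.52 Å at the reactant end of the path. The saddle point has C4-C3 at 1.87 Å at the transition state. The forecast of 2.15 Å for C4-C3 came out 0.28 Å too long.

Lengths are done, so I look at the electrons. The charges are IAO charges and the bond orders are of Wiberg's kind, in the IAO basis.

I compare each atom at two points of the path. For the migrating carbon, I find a charge of 0.07 e on C3 at the reactant end of the path and a charge of 0.11 e on C3 at the transition state. For the carbon it leaves, I find a charge of -0.14 e on C4 at the reactant end of the path and a charge of -0.24 e on C4 at the transition state. For the nitrogen it reaches, I find a charge of -0.28 e on N5 at the reactant end of the path and a charge of -0.09 e on N5 at the transition state.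

How far have the bonds come? The saddle point shows C3-N5 with a bond order of 0.76 and C4-C3 with a bond order of 0.58. The other two bonds of the ring show C4-C8 with a bond order of 1.14 and C8-N5 with a bond order of 1.58.

I turn those orders into progress. C3-N5 has made 65% of its change in bond order. C4-C3 has made 42% of its change in bond order. At the transition state, C4-C3 is less advanced than C3-N5. The step has a synchronicity of 0.78 at the transition state. The two forming and breaking bonds have made 54% of their change in bond order on average at the transition state. The blind forecast that the transition state would be central holds: the saddle point is central.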